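A: Start with the drawn reactant, `[N-:3]=[N+:4]=[CH:7][C:9](=O)[CH2:5]c1ncco1`. C9 is the carbonyl carbon. It carries the oxygen, the diazo carbon C7 and the methylene carbon C5, and C5 bears the oxazole ring.

B: And what has to change?

A: C5-C7 forms, C5-C9 breaks and C7-N4 breaks. N3 and N4 leave as dinitrogen.

A: As drawn, from left to right, this step is a Wolff rearrangement.

B: What would one forecast from the structures alone?

A: The forecaster reasoned that conjugation with the carbonyl should make pushing out dinitrogen costly. It expected that conjugation to be given up at the transition state. It thought the migrating carbon would have to bridge two carbons while the carbon-nitrogen bond lengthened. It judged that the oxazole ring would offer only mild help to positive character on the migrating carbon.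

B: And for the overall energy change?

A: The forecaster reasoned that release of dinitrogen would give off a great deal of energy because its triple bond would be far stronger than the carbon-nitrogen double bond. It expected the charge separation of the diazo group to disappear. It thought the ketene would be somewhat less stabilized than the conjugated reactant. It reasoned that the exothermicity should be trimmed slightly.

B: Then how high is the saddle point?

A: What follows is electronic energy at ωB97M-V/def2-TZVP on geometries from B3LYP-D3(BJ)/def2-SVP in the gas phase wherever nothing else is named, with each barrier counted from the reactant at its lowest located minimum. The calculation gives a barrier of 35.4 kcal/mol in electronic energy above the reactant at its lowest located minimum at ωB97M-V/def2-TZVP//B3LYP-D3(BJ)/def2-SVP in the gas phase. The blind forecast of 32.0 kcal/mol for the barrier in electronic energy above the reactant at its lowest located minimum at ωB97M-V/def2-TZVP//B3LYP-D3(BJ)/def2-SVP in the gas phase lies 3.4 kcal/mol under the calculated value.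

B: Take the kinds of energy in turn, starting from that bare value.

A: The vibrational zero point brings a barrier of 31.5 kcal/mol in electronic energy with zero-point energy above the reactant at its lowest located minimum at ωB97M-V/def2-TZVP//B3LYP-D3(BJ)/def2-SVP in the gas phase. Next comes a barrier of 32.3 kcal/mol in enthalpy above the reactant at its lowest located minimum at ωB97M-V/def2-TZVP//B3LYP-D3(BJ)/def2-SVP in the gas phase.

B: What is the free energy of activation?

A: It is the height of the saddle point above the reactant that enters the rate constant. The harmonic treatment yields a barrier of 29.9 kcal/mol in free energy (harmonic, 1 atm) above the reactant at its lowest located minimum at ωB97M-V/def2-TZVP//B3LYP-D3(BJ)/def2-SVP in the gas phase. Treating the soft vibrations differently brings a barrier of 30.5 kcal/mol in free energy (low modes after Grimme, 1 atm) above the reactant at its lowest located minimum at ωB97M-V/def2-TZVP//B3LYP-D3(BJ)/def2-SVP in the gas phase.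

B: And with the other standard state?

A: The harmonic route has a barrier of 29.9 kcal/mol in free energy (harmonic, 1 M) above the reactant at its lowest located minimum at ωB97M-V/def2-TZVP//B3LYP-D3(BJ)/def2-SVP in the gas phase. The other route has a barrier of 30.5 kcal/mol in free energy (low modes after Grimme, 1 M) above the reactant at its lowest located minimum at ωB97M-V/def2-TZVP//B3LYP-D3(BJ)/def2-SVP in the gas phase.

B: Where else could the count start?

A: At the end of the path itself, which carries a barrier of 35.4 kcal/mol in electronic energy above the minimum at the reactant end of the path at ωB97M-V/def2-TZVP//B3LYP-D3(BJ)/def2-SVP in the gas phase.

B: And the whole reaction, with the dinitrogen gone?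

A: The calculation arrives at a -32.2 kcal/mol reaction energy in electronic energy between the separate, relaxed molecules of the two sides at ωB97M-V/def2-TZVP//B3LYP-D3(BJ)/def2-SVP in the gas phase. The blind forecast of -26.0 kcal/mol for the reaction energy in electronic energy between the separate, relaxed molecules of the two sides at ωB97M-V/def2-TZVP//B3LYP-D3(BJ)/def2-SVP in the gas phase lies 6.2 kcal/mol over the calculated value.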